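One group separates the two structures: `COC(=O)O[C:9]1=[CH:1][C@H:4](c2ccccc2)[N:6]=[N:2][CH2:3]1` carries a methoxycarbonyloxy group on C9, and `CCC(=O)C1=C[C@H](c2ccccc2)N=NC1` carries a propanoyl group on the same carbon. Everything else is shared. Each reactant has a six-membered ring with two neighbouring nitrogens and a phenyl group.

What happens in the step can be read from the drawing: `COC(=O)O[C:9]1=[CH:1][C@H:4](c2ccccc2)[N:6]=[N:2][CH2:3]1>>COC(=O)O[C:9](/[CH:1]=[CH:4]\c1ccccc1)=[CH2:3].[N:6]#[N:2]`. C4-N6 and C3-N2 break, and N2 and N6 leave as a nitrogen molecule. C4-C1 rises to a double bond, C9-C3 rises to a double bond, N2-N6 rises to a triple bond, and C1-C9 drops to a single bond.

Where does the change sit? C9 keeps all three of its neighbours, so the group stands on no atom that loses a bond. C9 is, however, bonded directly to C3, which gives up N2. C4, the other carbon that gives up a nitrogen, is joined to C9 through C1.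

That leaves several things to establish. Does the group alter the barrier at all? Does it touch C3-N2, the breaking bond next to it, or C4-N6 as well? Does the energy of the whole step differ?

The barrier needs a stated convention: barriers are counted from the reactant at its lowest located minimum; unless something else is named they are given in electronic energy, in the gas phase, at ωB97M-V/def2-TZVP//B3LYP-D3(BJ)/def2-SVP. In the calculation, from the methoxycarbonyloxy member to the propanoyl member the barrier in electronic energy above the reactant at its lowest located minimum at ωB97M-V/def2-TZVP//B3LYP-D3(BJ)/def2-SVP in the gas phase goes down by 1.4 kcal/mol, from 14.1 kcal/mol to 12.7 kcal/mol.

A barrier is one number, and it leaves open what goes on at the saddle point. Bond orders and charges can speak to that: charges are IAO charges and bond orders are Wiberg bond orders in the IAO basis, at B3LYP-D3(BJ)/def2-SVP. Where on the path does each saddle point stand? The transition state is early in both members.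

The next bond to examine is C3-N2, on the carbon beside C9. How far has it changed in each member? The share of its change in bond order that C3-N2 has made at the transition state of the propanoyl member, 25%, is smaller than that at the transition state of the methoxycarbonyloxy member, 31%.

What charge sits on C3 itself? The optimised structures have C3 with a charge of -0.21 e at the transition state of the methoxycarbonyloxy member and C3 with a charge of -0.19 e at the transition state of the propanoyl member.

And what of C4-N6, the other breaking bond, and the atoms at its ends, along with N2? The two members are about the same in the share of its change in bond order that C4-N6 has made, the charge on C4, the charge on N2 and the charge on N6, all at the transition state.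

Where does the step end? Each member gives a nitrogen molecule and an open chain that keeps its group on C9. For the complete step, the reaction energy in electronic energy between the separate, relaxed molecules of the two sides at ωB97M-V/def2-TZVP//B3LYP-D3(BJ)/def2-SVP in the gas phase for the methoxycarbonyloxy member, -36.2 kcal/mol, and that for the propanoyl member, -36.7 kcal/mol, are about the same.

One check remains for a careful reader. How do the two barriers compare at the level that produced the geometries? The barrier in electronic energy above the reactant at its lowest located minimum at B3LYP-D3(BJ)/def2-SVP in the gas phase for the methoxycarbonyloxy member, 9.9 kcal/mol, is higher than that for the propanoyl member, 8.0 kcal/mol.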